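`CO[C:8](=O)[C@:4]1(C)[CH:3]=[CH:1][C:2](C#N)=[CH:7]1`

Start with the ring and see what sits on it, as you would at the board. The ring has five carbons. C4 is its saturated carbon, and it carries a methyl group and the ester group, attached through the ester carbon C8. Its neighbour C7 carries one hydrogen and is double-bonded to C2, and C2 bears the cyano group. C3 and C1 form the other double bond of the ring. Here is the step as drawn: `CO[C:8](=O)[C@:4]1(C)[CH:3]=[CH:1][C:2](C#N)=[CH:7]1>>CO[C:8](=O)[C@@H:7]1[C:4](C)=[CH:3][CH:1]=[C:2]1C#N`.

As drawn, from left to right, this step is a [1,5]-sigmatropic shift of an acyl group around a cyclopentadiene ring.

Read the two sides against each other. C8-C7 forms and C8-C4 breaks. C4-C3 rises to a double bond, and so does C2-C1. C7-C2 drops to a single bond, and C1-C3 drops to a single bond. On the right you find the ester group on C7, the methyl group on C4 and the cyano group on C2.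

What would you expect from the structures alone? The forecaster pictured C8 staying in contact with the ring and bridging C4 and C7. It concluded that no intermediate should appear, and it expected a path in one stage with the two bonds changing together. The forecaster reasoned that the ester carbon should migrate more easily than a simple alkyl carbon because its carbonyl could accept electron density. It thought that the cyano group should help the transition state as well. The forecaster guessed a figure for the barrier from these two groups. It argued that a mildly exothermic and symmetric-looking migration should have its transition state roughly midway.

Now walk along the path: unless something else is named, an energy here is an electronic energy at B3LYP-D3(BJ)/def2-SVP in the gas phase and a barrier is counted from the minimum at the reactant end of the path. A word on the bonds: by bond order is meant the Wiberg bond order in the IAO basis.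

Where does the transition state lie? The transition state comes at 57% of the stretch of the path in which the bonds change. Watch C8-C7 and C8-C4 at that point: 57% into the stretch of the path in which the bonds change, the electronic energy at B3LYP-D3(BJ)/def2-SVP in the gas phase stands at 25.7 kcal/mol above the minimum at the reactant end of the path; C8-C7 is 1.92 Å long (bond order 0.40), C8-C4 is 1.92 Å long (0.42). On its position, the blind forecast that the transition state would be central holds: early or late is judged here by the bond orders: on average the two forming and breaking bonds have come 49% of their way at the transition state (early under 40%, late over 60%), which makes it central; the place on the way, in per cent of the stretch, is a second measure. The blind forecast that the path would run in one stage holds: along the path the bonds change in one stage.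

Now take each of the two bonds in turn. C8-C7 reaches half of its change at 60% of the stretch of the path in which the bonds change; C8-C4 reaches half of its change at 55% of that stretch. As to the sequence, the blind forecast that the two bonds would change together along the path is left without a verdict here.

How high is the climb? You have a barrier of 28.5 kcal/mol in electronic energy above the minimum at the reactant end of the path at ωB97M-V/def2-TZVP//B3LYP-D3(BJ)/def2-SVP in the gas phase, and next to it a barrier of 25.7 kcal/mol in electronic energy above the minimum at the reactant end of the path at B3LYP-D3(BJ)/def2-SVP in the gas phase. The blind forecast of 27.0 kcal/mol for the barrier in electronic energy above the minimum at the reactant end of the path at B3LYP-D3(BJ)/def2-SVP in the gas phase turned out 1.3 kcal/mol too high, which counts as a hit.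

Go on past the saddle point and keep your eye on C8-C7 and C8-C4: 100% into the stretch of the path in which the bonds change, the electronic energy at B3LYP-D3(BJ)/def2-SVP in the gas phase stands at 3.7 kcal/mol above the minimum at the reactant end of the path; C8-C7 is 1.56 Å long (bond order 0.87), C8-C4 is 2.27 Å long (0.05).

Note that at 100% of that stretch the path is not yet at its end: the energy there lies 9.3 kcal/mol above the minimum at the product end of the path. The calculation gives a reaction energy that comes to -5.6 kcal/mol in electronic energy between the minima at the two ends of the path at B3LYP-D3(BJ)/def2-SVP in the gas phase.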